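Bond to make and bond to break in `CCO[C:8](=O)[O:4]/[CH:2]=[CH:5]\[CH:7]=[N:3]\C>>CCO[C:8](=O)[N:3](C)/[CH:7]=[CH:5]\[CH:2]=[O:4]`: N3-C8 forms and O4-C8 breaks. The step drawn here, read from left to right, is a 1,5-shift of an acyl group from oxygen to nitrogen.

Reactant, read from the left. An ethoxy group sits on C8, the carbonyl carbon of a carbonate. C8 has three neighbours: the ethoxy oxygen, its own carbonyl oxygen and O4. O4 is the other single-bonded oxygen of that carbonate, and its second bond goes to C2. C2 carries one hydrogen and is double-bonded to C5, which also carries one hydrogen. That double bond is drawn cis: O4 on C2 and C7 on C5 stand on the same side of it. C7 carries one hydrogen too, is single-bonded to C5 and double-bonded to N3, which makes this end an imine. N3 bears a methyl group and no hydrogen.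

Note the chain: O4, C2, C5, C7, N3, five atoms, with C8 attached at the O4 end as drawn on the left and at the N3 end as drawn on the right. The ethoxy group and the carbonyl oxygen on C8 keep their bonds, and so does the methyl group on N3. No formal charge appears on either side, and both sides are one neutral molecule with the same atoms.

Along the chain, every bond changes its order. C2-O4 rises to a double bond. C5-C2 drops to a single bond. C7-C5 rises to a double bond. N3-C7 drops to a single bond.

New in the product: N3 now bears C8 as well as its methyl group and C7, which makes it the nitrogen of a carbamate. C2 and O4 are now an aldehyde group, and the new double bond C7-C5 is drawn cis, with N3 and C2 on the same side.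

Counted from the reactant at its lowest located minimum; in this class one molecule passes through the saddle point; all at B3LYP-D3(BJ)/def2-SVP, geometries and harmonic frequencies too, as an ideal gas at 298.15 K and 1 atm. The Gibbs free energy of activation is the electronic barrier plus the changes in zero-point energy and thermal enthalpy, plus the entropy term, which is minus the temperature times the change in entropy. A correction of +1.4 kcal/mol leads from 14.0 kcal/mol in electronic energy to 15.4 kcal/mol in free energy. The entropy term alone comes to +2.6 kcal/mol: a single molecule keeps its translation and nearly all its rotation on the way to the saddle point. Four in five of 96 counted reactions of the class show a correction from +1.2 kcal/mol to +2.5 kcal/mol, median +2.0 kcal/mol; here it lies inside that range. For a further reaction of the class: its electronic barrier plus 2.0 kcal/mol, margin 0.8 kcal/mol: enough in at least four of five counted reactions. This reaction's own sum, 16.0 kcal/mol, misses the computed 15.4 kcal/mol by 0.6 kcal/mol: inside the margin.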